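`Cl[C:3]([CH:2]=[CH2:8])=[CH2:4].NC(=O)[CH:9]=[CH2:5]`

Before any number is quoted, what has to happen to the atoms? Two new bonds, C8-C5 and C4-C9, form between the diene `[CH2:8]=[CH:2][C:3](=[CH2:4])Cl` and the alkene `[CH2:5]=[CH:9]C(N)=O`. In the drawn structures C8-C2 drops to a single bond, C3-C4 drops to a single bond, C5-C9 drops to a single bond, and C2-C3 rises to a double bond. The chlorine stays on C3 and the amide group stays on C9. The product `NC(=O)[C@H]1CCC=C(Cl)C1` is a six-membered carbocycle. At the saddle point the reacting atoms form a ring of six atoms, the diene is s-cis and the approach is exo.

How high is the barrier? That question is incomplete until one knows which kind of energy is meant and from where it is counted. One convention comes first: what follows is electronic energy at ωB97M-V/def2-TZVP on geometries from B3LYP-D3(BJ)/def2-SVP in the gas phase wherever nothing else is named, with each barrier counted from the separated molecules. On those terms the saddle point stands at a barrier of 16.8 kcal/mol in electronic energy above the separated molecules at ωB97M-V/def2-TZVP//B3LYP-D3(BJ)/def2-SVP in the gas phase.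

What does that number leave out? It treats the nuclei as standing still. In the calculation, going from electronic energy to electronic energy with zero-point energy at B3LYP-D3(BJ)/def2-SVP in the gas phase raises the barrier, counted from the separated molecules, by 1.9 kcal/mol. And with thermal energy as well? The computed answer is a barrier of 17.9 kcal/mol in enthalpy above the separated molecules at ωB97M-V/def2-TZVP//B3LYP-D3(BJ)/def2-SVP in the gas phase.

What is the free energy of activation for this saddle point? Here going from electronic energy to free energy (harmonic, 1 atm) at B3LYP-D3(BJ)/def2-SVP in the gas phase raises the barrier, counted from the separated molecules, by 14.9 kcal/mol, and the result is a barrier of 31.7 kcal/mol in free energy (harmonic, 1 atm) above the separated molecules at ωB97M-V/def2-TZVP//B3LYP-D3(BJ)/def2-SVP in the gas phase.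

Can the harmonic treatment be trusted for the softest vibrations? A sceptic wants to see the alternative beside it. With the other treatment of the low modes the calculation arrives at a barrier of 32.3 kcal/mol in free energy (low modes after Grimme, 1 atm) above the separated molecules at ωB97M-V/def2-TZVP//B3LYP-D3(BJ)/def2-SVP in the gas phase.

One choice is still hidden in both free energies: the amount of each species taken as reference. The standard state of a free energy for dissolved species is a fixed reference concentration of one mole per litre for every species, in place of the reference pressure used for a gas. What does that change of reference do to the harmonic value? It becomes a barrier of 29.8 kcal/mol in free energy (harmonic, 1 M) above the separated molecules at ωB97M-V/def2-TZVP//B3LYP-D3(BJ)/def2-SVP in the gas phase. And with both choices made at once, the same saddle point carries a barrier of 30.4 kcal/mol in free energy (low modes after Grimme, 1 M) above the separated molecules at ωB97M-V/def2-TZVP//B3LYP-D3(BJ)/def2-SVP in the gas phase.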